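`O=[S:5]1(=O)[CH2:8][CH:4]=[CH:10][CH:9]=[C:6](c2ccc(Br)cc2)[CH2:1]1`

Start with what sits around the sulfur. S5 carries its two oxygens and is held in a seven-membered ring between two methylene carbons, C8 and C1. Next to C1 stands C6, the ring carbon that bears the bromophenyl group and a double bond to C9. Next to C8 stands C4, which carries one hydrogen and a double bond to C10. The two methylene carbons are thus different: one has the aryl-bearing carbon beside it, the other a ring carbon with only a hydrogen on it.

The step as drawn is `O=[S:5]1(=O)[CH2:8][CH:4]=[CH:10][CH:9]=[C:6](c2ccc(Br)cc2)[CH2:1]1>>O=[S:5]=O.Brc1ccc([C:6](/[CH:9]=[CH:10]\[CH:4]=[CH2:8])=[CH2:1])cc1`. As drawn, from left to right, this step is a cheletropic loss of sulfur dioxide from a 2,7-dihydrothiepine 1,1-dioxide to a hexa-1,3,5-triene whose middle double bond is cis along the chain.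

Reading across the arrow, two bonds break, C8-S5 and C1-S5, and the sulfur leaves with its oxygens. In the remaining carbon chain, C8-C4 rises to a double bond, as do C10-C9 and C6-C1. C4-C10 drops to a single bond, as does C9-C6.

What I want from the calculation is plain. How high is the saddle point of this loss, what is the reaction energy of the whole step, and how much do those two numbers depend on the level chosen?

The saddle point and the minima on both sides were optimised at B3LYP-D3(BJ)/def2-SVP in the gas phase, and each other level here is a single point on those structures. To keep the bookkeeping straight, unless something else is named, an energy here is an electronic energy at B3LYP-D3(BJ)/def2-SVP in the gas phase, and a barrier is counted from the reactant at its lowest located minimum. The starting figure for the climb is a barrier of 21.2 kcal/mol in electronic energy above the reactant at its lowest located minimum at B3LYP-D3(BJ)/def2-SVP in the gas phase. For the whole step the figure is a 17.2 kcal/mol reaction energy in electronic energy between the separate, relaxed molecules of the two sides at B3LYP-D3(BJ)/def2-SVP in the gas phase.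

Now the other levels, one at a time, beginning with M06-2X/6-31G(d). That single point gives a barrier of 33.5 kcal/mol in electronic energy above the reactant at its lowest located minimum at M06-2X/6-31G(d)//B3LYP-D3(BJ)/def2-SVP in the gas phase. The whole step there carries a 23.7 kcal/mol reaction energy in electronic energy between the separate, relaxed molecules of the two sides at M06-2X/6-31G(d)//B3LYP-D3(BJ)/def2-SVP in the gas phase. Going from B3LYP-D3(BJ)/def2-SVP to M06-2X/6-31G(d)//B3LYP-D3(BJ)/def2-SVP, in electronic energy in the gas phase, raises the barrier, counted from the reactant at its lowest located minimum, by 12.3 kcal/mol.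

Next comes ωB97X-D/def2-SVP, a further functional. Its single point shows a barrier of 31.7 kcal/mol in electronic energy above the reactant at its lowest located minimum at ωB97X-D/def2-SVP//B3LYP-D3(BJ)/def2-SVP in the gas phase. For the whole step the calculation has a 20.3 kcal/mol reaction energy in electronic energy between the separate, relaxed molecules of the two sides at ωB97X-D/def2-SVP//B3LYP-D3(BJ)/def2-SVP in the gas phase. Going from B3LYP-D3(BJ)/def2-SVP to ωB97X-D/def2-SVP//B3LYP-D3(BJ)/def2-SVP, in electronic energy in the gas phase, raises the barrier, counted from the reactant at its lowest located minimum, by 10.5 kcal/mol.

Last comes that functional with another basis set, and here the saddle point carries a barrier of 36.9 kcal/mol in electronic energy above the reactant at its lowest located minimum at ωB97X-D/def2-TZVP//B3LYP-D3(BJ)/def2-SVP in the gas phase. The whole step stands at a 22.8 kcal/mol reaction energy in electronic energy between the separate, relaxed molecules of the two sides at ωB97X-D/def2-TZVP//B3LYP-D3(BJ)/def2-SVP in the gas phase. Going from B3LYP-D3(BJ)/def2-SVP to ωB97X-D/def2-TZVP//B3LYP-D3(BJ)/def2-SVP, in electronic energy in the gas phase, raises the barrier, counted from the reactant at its lowest located minimum, by 15.7 kcal/mol.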